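Question: starting from `[CH2-][N+]#CC` and `C=C(C)C(F)(F)F`, which bonds does each of the two possible ring closures make, how high is each barrier, and can the calculation separate the two?

Both paths start from the same two molecules and end in a five-membered ring. In `C[C:5]#[N+:7][CH2-:6]`, C5 bears a methyl group and is triple-bonded to N7. N7 carries the formal positive charge, and C6, bonded to N7, carries the formal negative charge and two hydrogens. In `C[C:9](C(F)(F)F)=[CH2:8]`, C8 is a methylene end, double-bonded to C9, and C9 bears a methyl group and a trifluoromethyl group. In each path two bonds form, C5-N7 drops to a double bond, and C8-C9 drops to a single bond. In each path, too, N7 stands between C5 and C6 in the new ring, and C9 ends with four carbon neighbours.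

What differs is the pairing. C5 is a substituted carbon and C6 an unsubstituted one; likewise C9 is substituted and C8 unsubstituted. On the path named substituted carbon at substituted carbon, drawn `C[C:5]#[N+:7][CH2-:6].C[C:9](C(F)(F)F)=[CH2:8]>>C[C:5]1=[N:7][CH2:6][CH2:8][C@:9]1(C)C(F)(F)F`, C5-C9 and C6-C8 form, and the product is `CC1=NCC[C@]1(C)C(F)(F)F`. On the path named substituted carbon at unsubstituted carbon, drawn `C[C:5]#[N+:7][CH2-:6].C[C:9](C(F)(F)F)=[CH2:8]>>C[C:5]1=[N:7][CH2:6][C@@:9](C)(C(F)(F)F)[CH2:8]1`, C5-C8 and C6-C9 form, and the product is `C[C:5]1=[N:7][CH2:6][C@@:9](C)(C(F)(F)F)[CH2:8]1`. In the one product C9 stands next to C5 in the ring, in the other next to C6.

Three matters stay open, and for the one on the new bonds, the bond orders are of Wiberg's kind, in the IAO basis, at B3LYP-D3(BJ)/def2-SVP. How far have the new bonds come at each transition state? How high is each barrier? Can the calculation tell the two paths apart?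

Take the pairing of C5 with C9 and of C6 with C8: C5-C9 stands at 20% of its change in bond order at the transition state of the substituted carbon at substituted carbon path, and C6-C8 stands at 23% of its change in bond order. For the other pairing, C5-C8 stands at 23% of its change in bond order at the transition state of the substituted carbon at unsubstituted carbon path, and C6-C9 stands at 18% of its change in bond order.

Now the heights. Read every energy as electronic energy at ωB97M-V/def2-TZVP on geometries from B3LYP-D3(BJ)/def2-SVP in the gas phase unless the sentence names something else, and every barrier as measured from the separated molecules. Set side by side, the barrier in electronic energy above the separated molecules at ωB97M-V/def2-TZVP//B3LYP-D3(BJ)/def2-SVP in the gas phase on the substituted carbon at unsubstituted carbon path, 3.4 kcal/mol, and that on the substituted carbon at substituted carbon path, 2.6 kcal/mol, are about the same. As a single number, the barrier in electronic energy above the separated molecules at ωB97M-V/def2-TZVP//B3LYP-D3(BJ)/def2-SVP in the gas phase of the substituted carbon at substituted carbon path and that of the substituted carbon at unsubstituted carbon path lie 0.8 kcal/mol apart, which counts as about the same. Can a verdict be given on these two values? The substituted carbon at substituted carbon path and the substituted carbon at unsubstituted carbon path lie too close to name a winner.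

What, then, of the transition states themselves? The two paths are about the same in the mean share of their change in bond order that the two forming bonds have made and the synchronicity, all at the transition state. Within each path, which new bond has come further? At the transition state of the substituted carbon at substituted carbon path, C6-C8 and C5-C9 are about equally far along, and C5-C8 and C6-C9 are about equally far along at the transition state of the substituted carbon at unsubstituted carbon path. Where along the way does the saddle point stand? The transition state is early in both paths.

How do the two products compare? The reaction energy in electronic energy between the separate, relaxed molecules of the two sides at ωB97M-V/def2-TZVP//B3LYP-D3(BJ)/def2-SVP in the gas phase on the substituted carbon at substituted carbon path, -79.1 kcal/mol, is higher than that on the substituted carbon at unsubstituted carbon path, -80.8 kcal/mol. The pair of barriers comes in a second version too, and there the barrier in electronic energy above the separated molecules at B3LYP-D3(BJ)/def2-SVP in the gas phase on the substituted carbon at unsubstituted carbon path, 0.2 kcal/mol, and that on the substituted carbon at substituted carbon path, -0.6 kcal/mol, are about the same.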